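Let us put on the board what the forecaster could see, and what not. It saw the two drawn structures, the list of bonds that change, and the method to be used; it saw no energy, no length, no bond order. The reactant is `O=[c:8]1[n:7][cH:3]o[nH:5]1`, a ring of five atoms: C8, N7, C3, the ring oxygen and N5. The product is `O=[C:8]=[N:7][CH:3]1O[NH:5]1`. We set the two drawings side by side. N5-C8 breaks, and N5-C3 forms. N5 keeps its bond to the ring oxygen, and that oxygen keeps its bond to C3, so a ring of three atoms closes in the product. C8 and N7, with the outer oxygen on C8, now hang from C3 as an isocyanate group. The reacting atoms N5, C8, N7 and C3 make up a ring of four atoms at the transition state.

Now the forecaster's reasoning, kept apart from ours. The forecaster reasoned that the lone pairs of the reactant ring are spread over the carbonyl group and the ring imine, and that this stabilisation would be given up entirely. It reasoned that the product would pay for a three-membered ring holding a weak nitrogen-oxygen bond. It thought the isocyanate should be a poorer arrangement than the cyclic group it replaces. The forecaster concluded that the product should lie well above the reactant and that the barrier should be high. From that it expected a late transition state. The forecaster pictured the new bond from N5 to C3 as largely made there, and it pictured the old bond from N5 to C8 as substantially stretched. In the forecaster's view neither hydrogen would help, and no substituent could ease the loss.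

We turn to the calculation, geometry before energy. The saddle point shows 1.74 Å for N5-C3 and 1.78 Å for N5-C8 at the transition state. A word on terms: by bond order is meant the Wiberg bond order in the IAO basis, by charge the IAO charge, at B3LYP-D3(BJ)/def2-SVP on the data set's geometries. For the two bonds at N5 the calculation gives an N5-C3 bond order of 0.49 at the transition state and an N5-C8 bond order of 0.57. On how far each has come: N5-C3 has made 47% of its change in bond order, and N5-C8 has made 48% of its change in bond order. The other two sides of the four-atom ring show a C3-N7 bond order of 1.35 and a C8-N7 bond order of 1.34. The charges the calculation gives are a charge of -0.29 e on N5, a charge of 0.36 e on C3 and a charge of 0.53 e on C8.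

Now we need energies, and a convention for them: what follows is electronic energy at B3LYP-D3/TZVP in the gas phase wherever nothing else is named, with each barrier counted from the reactant as the data set optimised it on its own. The energies are the RGD1 data set's own, at B3LYP-D3/TZVP; the set assigned the saddle point to this reaction with a trained classifier and reports no path followed from it at a DFT level; bond orders and charges are ours, at B3LYP-D3(BJ)/def2-SVP on the data set's geometries. For the climb the calculation gives a barrier of 71.6 kcal/mol in electronic energy at B3LYP-D3/TZVP in the gas phase (above the reactant as the data set optimised it on its own). Between the two sides it gives a reaction energy of 21.8 kcal/mol in electronic energy at B3LYP-D3/TZVP in the gas phase (between the molecules of the two sides, each as the data set optimised it on its own). For the back reaction it gives a reverse barrier of 49.7 kcal/mol in electronic energy at B3LYP-D3/TZVP in the gas phase (above the product as the data set optimised it on its own).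

That leaves the verdicts, which we take item by item. On the height: the blind forecast of 55.0 kcal/mol for the barrier in electronic energy at B3LYP-D3/TZVP in the gas phase (above the reactant as the data set optimised it on its own) came out 16.6 kcal/mol too low. On the place of the saddle point: the blind forecast that the transition state would be late does not hold: the saddle point is central. On the forming bond: the blind forecast of 1.75 Å for N5-C3 at the transition state came out 0.01 Å too long, which counts as a hit. On the breaking bond: the forecast of 1.95 Å for N5-C8 came out 0.17 Å too long.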